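In `CC(C)[NH+:9]([O-:7])[CH:3](C)C>>CC(C)[NH:9][O:7][CH:3](C)C`, the nitrogen N9 carries a formal positive charge, a hydrogen and two isopropyl groups, and the oxygen O7 bonded to it carries a formal negative charge. A carbon-oxygen bond forms and a carbon-nitrogen bond breaks: this step and the other members of its class, steps that start from one molecule, taken from a public data set and computed anew, share this pattern of bonds. For the class it counts which bonds change and which of them share an atom, nothing else in the molecule; no member has more than 10 non-hydrogen atoms. The reactant is one neutral molecule whose two formal charges stand on adjacent atoms. C3 is the central carbon of one of the isopropyl groups: it bears a hydrogen and two methyl groups, and its fourth bond runs to N9. O7 has N9 as its sole neighbour, and N9 is the one atom bonded to both O7 and C3, which places C3 and O7 in a three-atom chain with N9 at its middle. In the step C3-N9 breaks and C3-O7 forms, so the isopropyl group that holds C3 passes from N9 to the adjacent O7. Both changing bonds meet at C3. The product is an uncharged isomer of the reactant: its new C3-O7 bond gives O7 two neighbours, C3 and N9, and N9 now bears three bonds, to one isopropyl group, to a hydrogen and to O7. Electronic energies in the gas phase, barriers from the minimum at the reactant end of the path; both levels on geometries from B3LYP-D3(BJ)/def2-SVP. The barrier of this step: 59.1 kcal/mol at M06-2X/def2-TZVP; 56.0 kcal/mol at ωB97M-V/def2-TZVP; the move, -3.1 kcal/mol. In its class, 145 steps computed alike, the same change comes to -2.1 kcal/mol in the median and to between -3.2 kcal/mol and +0.1 kcal/mol in eight of ten: this step lies inside that span. Here the allowance outweighs the class's median move, -2.1 kcal/mol; for a next step of this class computed alike, add the class's median to its barrier at M06-2X/def2-TZVP and allow 2.2 kcal/mol either way for the barrier at ωB97M-V/def2-TZVP: eight of ten or more of the counted steps lay inside. Taken as it is, this step's barrier at M06-2X/def2-TZVP misses the one at ωB97M-V/def2-TZVP by 3.1 kcal/mol; with the median added the sum reads 57.0 kcal/mol and misses by 1.0 kcal/mol: within the allowance. This step is one of the 145 steps counted.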